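`c1ccc([C:2]#[N+:5][N-:3][C:8](C2OCCO2)=[CH2:4])cc1>>c1ccc([C:2]2=[N:5][N:3]=[C:8](C3OCCO3)[CH2:4]2)cc1`

`c1ccc([C:2]#[N+:5][N-:3][C:8](c2cccnc2)=[CH2:4])cc1>>c1ccc([C:2]2=[N:5][N:3]=[C:8](c3cccnc3)[CH2:4]2)cc1`

The two reactions drawn here belong to one class: read from left to right, each is a 1,5-electrocyclisation of an N-vinyl nitrile imine.

The reacting chain is the same in both reactions, and so is the phenyl group that it carries. In the 1,3-dioxolan-2-yl member and the 3-pyridyl member alike, the reactant is an open chain of five atoms. C2, which bears the phenyl group, is triple-bonded to N5; N5 carries a formal positive charge and is bonded to N3; N3 carries a formal negative charge and is bonded to C8; and C8 is double-bonded to the methylene carbon C4. The two ends of this chain, C2 and C4, are the atoms that meet. C2-C4 forms as the one new bond, and no bond breaks. As drawn, C2-N5 goes from triple to double, N3-C8 rises to a double bond, and C8-C4 drops to a single bond. The one difference between the members is the group on C8. That atom takes part in no new bond, stands next to C4, and has both of its chain bonds redrawn. The 1,3-dioxolan-2-yl member has there a saturated five-membered ring with two oxygen atoms, attached through the carbon between them. The 3-pyridyl member has a six-membered ring with one nitrogen atom, attached through a carbon separated from that nitrogen by one ring carbon. Each product is a neutral five-membered ring with two adjacent nitrogen atoms. In it, C4 remains a methylene carbon, now bonded to C2 and C8, and each of those two atoms keeps its group.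

Each structure is the one optimised in the gas phase, with the solvent model added by a single-point calculation; the kind of energy and the level stay the same throughout: electronic energy, at B3LYP-D3(BJ)/def2-SVP; two barriers that lie 1.0 kcal/mol or less apart count as too close to call; the two barriers have the same kind of zero: the reactant at its lowest located minimum.

In the gas phase, the 1,3-dioxolan-2-yl member has a barrier of 18.5 kcal/mol and the 3-pyridyl member one of 16.0 kcal/mol: the 3-pyridyl member has the lower barrier, by 2.5 kcal/mol.

The 1,3-dioxolan-2-yl member's barrier stands at 17.4 kcal/mol and the 3-pyridyl member's at 16.1 kcal/mol in a conductor-like polarizable continuum model of acetonitrile; the gap is 1.3 kcal/mol, and the lower barrier is the 3-pyridyl member's.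

The barriers move by -1.1 kcal/mol for the 1,3-dioxolan-2-yl member and by +0.1 kcal/mol for the 3-pyridyl member between the gas phase and the conductor-like model of acetonitrile; the gap between the two, counted as the 3-pyridyl member's barrier less the 1,3-dioxolan-2-yl member's, changes from -2.5 kcal/mol to -1.3 kcal/mol, by 1.2 kcal/mol.

Over 86 counted pairs, made of 59 reactions of this class, the same change of medium moves a barrier by 0.5 kcal/mol in the median and a pair's gap by 0.4 kcal/mol, sizes without sign; eight of ten gaps move by 0.7 kcal/mol or less; of the 41 pairs whose gap is called in the gas phase, the order in the conductor-like model of acetonitrile is the same in 29, the reverse in none and too close to call in 12; the count takes in this pair too.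

Should a further pair of this class come up, what the gap is in the gas phase serves as the estimate in the conductor-like model of acetonitrile, and eight of ten stay within 0.7 kcal/mol of that; a single barrier moves further, though by less than twice as much: 0.5 kcal/mol in the median against 0.4 kcal/mol; how true the continuum model is lies outside these numbers.

Worked on this pair: a move of 1.2 kcal/mol, beyond the allowance of 0.7 kcal/mol; the order of the two holds, with the 3-pyridyl member the lower in the gas phase as in the conductor-like model of acetonitrile.

How often such an estimate holds was counted on some computed cases of the class; for further cases it may hold less often.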